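`C[C:7]#[N+:3][S-:5].CC/[CH:9]=[CH:8]/C=O>>CC[C@H:9]1[C:7](C)=[N:3][S:5][C@@H:8]1C=O`

`[CH:7]#[N+:3][S-:5].CC/[CH:9]=[CH:8]/C=O>>CC[C@@H:9]1[CH:7]=[N:3][S:5][C@H:8]1C=O`

As drawn, from left to right, either reaction is a 1,3-dipolar cycloaddition of a nitrile sulfide to an alkene.

The single change between the two structures is the group on C7: the methyl member carries a methyl group on that carbon, the hydrogen member a hydrogen atom. C7 is itself a reacting atom, one that gains a bond, and everything else in the drawing is common to both members. In each nitrile sulfide, three atoms form a chain: C7 is triple-bonded to N3, which is joined to S5, with a formal positive charge on N3 and a formal negative charge on S5. The alkene partner, the same in both reactions, is an unsaturated aldehyde, drawn trans about its double bond C9-C8: C9 bears an ethyl group and C8 an aldehyde group. Two bonds form, C7-C9 and S5-C8. No bond breaks outright: C9-C8 drops to a single bond, and C7-N3 is drawn as a double bond in the product. Each product is a neutral five-membered ring made up of C7, N3, S5, C8 and C9, with nitrogen and sulfur adjacent. Its ring carbons C8 and C9 are drawn as stereocentres.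

For either member a barrier is the height above the separated molecules; no structure is optimised anew for either level: the geometries are those of B3LYP-D3(BJ)/def2-SVP; gaps of 1.0 kcal/mol or less are left uncalled; every barrier below is an electronic energy in the gas phase.

The methyl member comes to a barrier of 11.6 kcal/mol at B3LYP/def2-SVP, the hydrogen member to one of 9.7 kcal/mol; the hydrogen member's is the lower by 1.9 kcal/mol.

The methyl member's barrier stands at 2.5 kcal/mol and the hydrogen member's at 2.4 kcal/mol at B3LYP-D3(BJ)/def2-SVP: 0.1 kcal/mol apart, and so too close to call.

Going from B3LYP/def2-SVP to B3LYP-D3(BJ)/def2-SVP, the barrier of the methyl member moves by -9.1 kcal/mol, that of the hydrogen member by -7.3 kcal/mol; the gap, the hydrogen member's barrier less the methyl member's, goes from -1.9 kcal/mol to -0.1 kcal/mol: a move of 1.8 kcal/mol.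

Taking the counted pairs of the class together, 522 pairs of 364 reactions, the same change of level moves a barrier by 9.3 kcal/mol in the median and a pair's gap by 0.6 kcal/mol, sizes without sign; eight of ten gaps move by 1.8 kcal/mol or less; the order that is called at B3LYP/def2-SVP, in 317 pairs, stands at B3LYP-D3(BJ)/def2-SVP in 227, is turned round in 8 and is too close to call in 82; the count takes in this pair too.

With a further pair of the class in view, the estimate of the gap at B3LYP-D3(BJ)/def2-SVP is the gap at B3LYP/def2-SVP, to within 1.8 kcal/mol in eight cases of ten; the barriers themselves move at least twice as far: 9.3 kcal/mol in the median against 0.6 kcal/mol; what is counted is what the change of level does to a pair's gap, not the error of either level.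

Worked on this pair: a move of 1.8 kcal/mol, within the allowance of 1.8 kcal/mol; the pair's order, called at B3LYP/def2-SVP, comes too close to call at B3LYP-D3(BJ)/def2-SVP.

How often such an estimate holds was counted on some computed cases of the class; for further cases it may hold less often.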